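`[H]/N=[C:3]1\C[CH:9]=[N:2][C:8]1=O`

C3-C9 and C8-C3 are the bonds to be made and broken in `[H]/N=[C:3]1\C[CH:9]=[N:2][C:8]1=O>>[H]/N=[C:3]1\C[CH:9]1[N:2]=[C:8]=O`. The steps classed with this one are steps that start from one molecule, taken from two public data sets and computed anew; they share one pattern of bonds with it: a carbon-carbon bond forms, a carbon-carbon bond breaks, a carbon-nitrogen single bond becomes a double bond and a carbon-nitrogen double bond becomes a single bond. The sorting looks at the changing bonds and at which of them share an atom, at nothing beyond in the molecule; the members hold up to 10 non-hydrogen atoms.

The reactant is a five-membered ring that runs through C3, a methylene carbon, C9, N2 and C8. C3 carries an exocyclic imine nitrogen with one hydrogen on it, and its ring neighbours are C8 and the methylene carbon. C8 is a carbonyl carbon, bonded to its oxygen and joined by a single bond to N2. C9 bears one hydrogen and a double bond to N2, a second imine unit, this one inside the ring. C3 and C9 share the methylene carbon as a neighbour and have no bond to each other.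

In the step C3-C9 forms, C8-C3 breaks, C8-N2 rises to a double bond and C9-N2 drops to a single bond. At the saddle point the reacting atoms C3, C8, N2 and C9 form a ring of four atoms. The product holds a new three-membered ring of C3, C9 and the methylene carbon, in which C3 has C9 as a neighbour in place of C8. C9 now bears an isocyanate group through N2, and C8, outside the ring, has double bonds to N2 and to its oxygen.

Both barriers count from the minimum at the reactant end of the path, at B3LYP-D3(BJ)/def2-SVP in the gas phase, with geometries and harmonic frequencies of that level; in this class one molecule passes through the saddle point. Vibrations keep half a quantum each even at absolute zero: the zero-point energy; its change on the way to the saddle point goes into the barrier. This step has an electronic barrier of 82.2 kcal/mol; with zero-point energy it stands at 79.2 kcal/mol: a correction of -3.0 kcal/mol. In the 139 steps counted for this class the median correction is -2.6 kcal/mol, four in five from -3.7 kcal/mol to -1.7 kcal/mol; this step's correction lies inside that range. With 2.6 kcal/mol taken off, the electronic barrier met the barrier with zero-point energy within 1.1 kcal/mol in at least four of five counted steps; the same serves for a further step of the class. Checked on this step itself: 79.6 kcal/mol from the rule, 79.2 kcal/mol from the calculation, a distance of 0.4 kcal/mol, inside the margin.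

How often such an estimate holds was counted on some computed cases of the class; for further cases it may hold less often.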